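Seeing the two structures, the forecaster thought of a three-atom dipole inserting into a ring bond of the oxirane. The reactants are `[H]/N=[NH+]/[CH2-]` and `C1CO1`, and the labelled step is `[H]/[N:2]=[NH+:4]/[CH2-:8].O1[CH2:7][CH2:9]1>>O1[CH2:7][NH:2][NH:4][CH2:8][CH2:9]1`. As drawn, C8 carries the formal negative charge and N4 the formal positive one, with N2 at the other terminus. Two new bonds are needed: C9-C8 forms and C7-N2 forms. The ring bond C7-C9 breaks, while the oxygen stays attached to both of its carbons. The product `C1COCNN1` is therefore a six-membered ring, and the reacting atoms at the saddle point make a ring of five.

On the barrier, the forecaster reasoned that inserting into a carbon-carbon single bond should cost more than adding to a double bond. It reasoned that the antibonding orbital of such a bond would be hard to reach, and that both partners would have to distort before any bonding sets in. Against this, the forecaster argued that the dipole should be high in energy and that the saturated, neutral ring product should make the reaction strongly exothermic. It expected that to keep the barrier below what an ordinary carbon-carbon bond would demand.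

On the geometry, the forecaster mistook the carbanion carbon C8 for the stronger nucleophile, which in an azomethine imine such as this is the terminal nitrogen N2. It therefore expected the C9-C8 contact to be the shorter of the two forming bonds, and it expected C7-N2 to be the longer one. The ring bond was expected to be appreciably stretched, and the forecaster judged the transition state to be central.

Now the calculation, geometry before energy. The saddle point shows 2.25 Å for C9-C8 and 2.21 Å for C7-N2 and 1.86 Å for C7-C9 at the transition state. For the electronic picture, the charges are IAO charges and the bond orders are of Wiberg's kind, in the IAO basis, at B3LYP-D3(BJ)/def2-SVP on the data set's geometries. The calculation gives a C9-C8 bond order of 0.40 at the transition state and a C7-N2 bond order of 0.39, beside a C7-C9 bond order of 0.53. On the two forming bonds side by side: at the transition state, C9-C8 and C7-N2 are about equally far along. On the three bonds as a group: on average the three forming and breaking bonds stand at 43% of their change in bond order at the transition state. The dipole's own bonds show a C8-N4 bond order of 1.33 and an N2-N4 bond order of 1.24. The charges at the two termini of the dipole come out as -0.22 e on C8 and -0.42 e on N2.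

For the energies, note the convention: the level is B3LYP-D3/TZVP in the gas phase and the energies are given in electronic energy, unless something else is named; a barrier is counted from the separate reactants, each as the data set optimised it on its own. The energies are the RGD1 data set's own, at B3LYP-D3/TZVP; the set assigned the saddle point to this reaction with a trained classifier and reports no path followed from it at a DFT level; bond orders and charges are ours, at B3LYP-D3(BJ)/def2-SVP on the data set's geometries. The calculation gives a 51.2 kcal/mol barrier in electronic energy at B3LYP-D3/TZVP in the gas phase (above the separate reactants, each as the data set optimised it on its own). For the balance of the two sides it gives a reaction energy of -52.5 kcal/mol in electronic energy at B3LYP-D3/TZVP in the gas phase (between the molecules of the two sides, each as the data set optimised it on its own). The way back has a reverse barrier of 103.8 kcal/mol in electronic energy at B3LYP-D3/TZVP in the gas phase (above the product as the data set optimised it on its own).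

Verdicts, item by item. On the height: the blind forecast of 38.0 kcal/mol for the barrier in electronic energy at B3LYP-D3/TZVP in the gas phase (above the separate reactants, each as the data set optimised it on its own) came out 13.2 kcal/mol too low. On the carbon-carbon contact: the blind forecast of 2.20 Å for C9-C8 at the transition state came out 0.05 Å too short, which counts as a hit. On the carbon-nitrogen contact: the forecast of 2.50 Å for C7-N2 came out 0.29 Å too long. On the look of the saddle point: the blind forecast that the transition state would be central holds: the saddle point is central.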